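Look at what sits on the reacting atoms in `COC[N:8]=[N+:9]=[N-:4].NC(=O)[CH:7]=[CH2:6]>>COC[N:8]1[N:9]=[N:4][CH2:6][C@@H:7]1C(N)=O`. On the azide, `COC[N:8]=[N+:9]=[N-:4]`, N8 carries a methoxymethyl group, while N9 in the middle and N4 at the end carry no substituent; N9 bears the formal plus charge and N4 the formal minus. On the alkene, `[CH2:6]=[CH:7]C(N)=O`, C7 carries the amide group and one hydrogen, and C6 is a bare methylene end.

The step drawn here, read from left to right, is a 1,3-dipolar cycloaddition of an azide to an alkene.

The product, `COC[N:8]1[N:9]=[N:4][CH2:6][C@@H:7]1C(N)=O`, is one molecule with a five-membered ring made of N8, N9, N4, C6 and C7. Two bonds are new on that side: N8-C7 forms, joining the substituted end of the azide to the amide-bearing carbon, and N4-C6 forms, joining the bare nitrogen end to the methylene end. No pair of atoms bonded on the left comes apart on the right. N8-N9 drops to a single bond, and C7-C6 drops to a single bond. The one double bond in the ring lies between N9 and N4, and every ring atom is neutral as drawn. C7 is a stereocentre in the product, drawn as one enantiomer, with hydrogen, the amide group, N8 and C6 around it.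

The energies are electronic, in the gas phase; both levels are run on one set of geometries, from B3LYP-D3(BJ)/def2-SVP; by reaction energy is meant the difference between the separate, relaxed molecules of the two sides. From B3LYP-D3(BJ)/def2-SVP to B3LYP-D3(BJ)/def2-TZVP this step's reaction energy goes from -32.4 kcal/mol to -23.7 kcal/mol: a shift of +8.7 kcal/mol. Within the class, over 636 counted steps, the shift has a median of +6.8 kcal/mol, eight of ten from +6.1 kcal/mol to +8.1 kcal/mol; among those counted, this step lies over that span. Given a further step of the class, the class's rule gives that step's reaction energy at B3LYP-D3(BJ)/def2-TZVP as the one at B3LYP-D3(BJ)/def2-SVP plus 6.8 kcal/mol, usually to within 1.3 kcal/mol, that span's farthest reach from its median; the margin is on the shift between the two levels alone, not on how accurate either level is. On this step: -32.4 kcal/mol plus 6.8 kcal/mol gives -25.6 kcal/mol; the calculation at B3LYP-D3(BJ)/def2-TZVP has -23.7 kcal/mol; the difference, 1.9 kcal/mol, is outside the margin.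

How often such an estimate holds was counted on some computed cases of the class; for further cases it may hold less often.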